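`CC(C)(C)[N:7]=[N+:8]=[N-:1].C[C:2]#[C:4]Br`

Student: What happens to the barrier and the transition state of this azide and alkyne reaction when the group on N7 goes from tert-butyl to 4-(trifluoromethyl)phenyl?

Tutor: Start with the drawing, `CC(C)(C)[N:7]=[N+:8]=[N-:1].C[C:2]#[C:4]Br>>CC(C)(C)[n:7]1[n:8][n:1][c:4](Br)[c:2]1C`. The two azides are `CC(C)(C)[N:7]=[N+:8]=[N-:1]` and `[N-:1]=[N+:8]=[N:7]c1ccc(C(F)(F)F)cc1`, and the alkyne in both reactions is `C[C:2]#[C:4]Br`. The azide chain runs N7, N8, N1, and the varied group is bonded directly to N7, an atom that gains a bond in this reaction. On the alkyne, C2 carries a methyl group and C4 carries bromine. N7 bonds to C2 and N1 bonds to C4, and the ring that closes has five atoms: N7, N8, N1, C4 and C2.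

The forecaster reasoned that the azide would be the electron-accepting partner of this alkyne. The 4-(trifluoromethyl)phenyl group should pull the accepting orbital of the azide down through the ring. The tert-butyl group should push that orbital up, and it should also bring three methyl groups close to the methyl on C2. The forecaster concluded that the 4-(trifluoromethyl)phenyl member would have the lower barrier, and it guessed a size for the gap.

Unless something else is named, an energy here is an electronic energy at ωB97M-V/def2-TZVP on geometries from B3LYP-D3(BJ)/def2-SVP in the gas phase, and a barrier is counted from the separated molecules. The blind forecast that the 4-(trifluoromethyl)phenyl member would have the lower barrier holds: the barrier in electronic energy above the separated molecules at ωB97M-V/def2-TZVP//B3LYP-D3(BJ)/def2-SVP in the gas phase for the 4-(trifluoromethyl)phenyl member, 21.6 kcal/mol, is lower than that for the tert-butyl member, 22.8 kcal/mol. In the calculation, the barrier in electronic energy above the separated molecules at ωB97M-V/def2-TZVP//B3LYP-D3(BJ)/def2-SVP in the gas phase of the 4-(trifluoromethyl)phenyl member lies 1.2 kcal/mol below that of the tert-butyl member. Now the size of the gap. The blind forecast of 2.5 kcal/mol for the gap by which the 4-(trifluoromethyl)phenyl member would lie below the other, both barriers taken in electronic energy above the separated molecules at ωB97M-V/def2-TZVP//B3LYP-D3(BJ)/def2-SVP in the gas phase, came out 1.3 kcal/mol too large, which counts as a hit.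

Next come the two transition states, read bond by bond. By bond order is meant the Wiberg bond order in the IAO basis, by charge the IAO charge, at B3LYP-D3(BJ)/def2-SVP. The group sits on N7. The next bond to ask about is N7-C2, and its counterpart at the other end of the azide is N1-C4. At the transition state of the tert-butyl member, N1-C4 and N7-C2 are about equally far along, and at the transition state of the 4-(trifluoromethyl)phenyl member, N1-C4 and N7-C2 are about equally far along. The transition state is early in both members. The alkyne end comes next. The two members are about the same in the mean share of their change in bond order that the two forming bonds have made, the charge on C2, the charge on C4 and the synchronicity, all at the transition state.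

At the end of the step, the calculation finds that the reaction energy in electronic energy between the separate, relaxed molecules of the two sides at ωB97M-V/def2-TZVP//B3LYP-D3(BJ)/def2-SVP in the gas phase for the tert-butyl member, -74.9 kcal/mol, is lower than that for the 4-(trifluoromethyl)phenyl member, -73.3 kcal/mol.

That leaves the azide nitrogens and their charges. At N7, which carries the group, the charge on N7 at the transition state of the 4-(trifluoromethyl)phenyl member, -0.20 e, is more positive than that at the transition state of the tert-butyl member, -0.23 e. Turning to the terminal atom, the charge on N1 at the transition state of the tert-butyl member, -0.16 e, is more negative than that at the transition state of the 4-(trifluoromethyl)phenyl member, -0.11 e.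

Does the charge on N1 go along with the barrier in this pair?

In this pair the lower barrier in electronic energy above the separated molecules at ωB97M-V/def2-TZVP//B3LYP-D3(BJ)/def2-SVP in the gas phase goes with the less negative charge on N1 at the transition state.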